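`C[C:4]#[N+:3][O-:2].FC(F)(F)Oc1ccc([C:5]#[N:1])cc1`

Notes for later, starting with the drawing: a methyl group sits on C4, and C5 carries a benzene ring with a trifluoromethoxy group para to it. The whole step as drawn: `C[C:4]#[N+:3][O-:2].FC(F)(F)Oc1ccc([C:5]#[N:1])cc1>>C[c:4]1[n:3][o:2][c:5](-c2ccc(OC(F)(F)F)cc2)[n:1]1`. As drawn, from left to right, this step is a 1,3-dipolar cycloaddition of a nitrile oxide to a nitrile.

On the left stand two molecules. `C[C:4]#[N+:3][O-:2]` is acetonitrile oxide, a short chain of C4, N3 and O2 with the methyl group on its carbon end. C4 is triply bonded to N3, N3 bears the formal plus charge, and O2 bears the formal minus charge and hangs on N3 by a single bond. The partner, `[N:1]#[C:5]c1ccc(OC(F)(F)F)cc1`, is a benzonitrile. Its cyano group is C5 triply bonded to N1, and the oxygen of the trifluoromethoxy group stands on the ring carbon para to C5.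

On the right there is one neutral molecule, `C[c:4]1[n:3][o:2][c:5](-c2ccc(OC(F)(F)F)cc2)[n:1]1`, an oxadiazole with a five-membered ring that runs C4, N3, O2, C5, N1 and back to C4. Two bonds form: C4-N1 joins the carbon end of the oxide to the nitrile nitrogen, and O2-C5 joins the oxygen end to the nitrile carbon. C4-N3 is drawn triple on the left and double in one Kekulé drawing of the ring, and N1-C5 is drawn the same way. On the right, O2 has two ring neighbours, N3 and C5, and both formal charges are gone. C4 now carries the methyl group, N3 and N1, while C5 carries the aryl ring, O2 and N1.

Reaction energies are differences between the separate, relaxed molecules of the two sides; the comparison is of electronic energies in the gas phase; only the level of the energy changes: the geometries are those of B3LYP-D3(BJ)/def2-SVP. For this step the calculation gives a reaction energy of -53.7 kcal/mol at B3LYP/def2-SVP and of -58.1 kcal/mol at B3LYP-D3(BJ)/def2-SVP; that is a shift of -4.4 kcal/mol. In this class, with 66 steps counted, shifts run from -5.0 kcal/mol to -3.7 kcal/mol in eight cases of ten, with a median of -4.4 kcal/mol; this step, one of those counted, lies inside that span. Given a further step of the class, the class's rule gives its reaction energy at B3LYP-D3(BJ)/def2-SVP as the one at B3LYP/def2-SVP less 4.4 kcal/mol; the margin is 0.7 kcal/mol, as far as that span reaches from the median; such a margin covers the move from one level to the other and says nothing of the error left at the second. On this step -53.7 kcal/mol less 4.4 kcal/mol gives -58.1 kcal/mol, which is the value computed at B3LYP-D3(BJ)/def2-SVP to the tenth.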